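On seeing the structures, the forecaster thought of a fragmentation in which the carbon released from the alcohol would close a small ring rather than depart as an alkene. The reactant is `CC(O)CC/C=C\N`, with labels `C[CH:2]([OH:1])[CH2:7]C/[CH:8]=[CH:4]\N`, and the products are `C[CH:2]=[O:1]` and `N[CH2:4][CH:8]1C[CH2:7]1`. The drawn structures show which atoms change partners. C4-H1 forms and C7-C8 forms, the second of these closing a three-membered ring. O1-H1 breaks and C2-C7 breaks, which detaches the two-carbon aldehyde from the rest of the chain. The reacting atoms O1, C2, C7, C8, C4 and H1 make up a ring of six atoms at the transition state.

The forecaster reasoned that breaking a carbon-carbon single bond should be costly. It reasoned that the oxygen lone pairs would only begin to repay that cost as the hydrogen leaves O1. The forecaster pictured a cyclic array that would have to fold tightly, with the new carbon-carbon bond expected to form at an awkward angle. The amino group was mistakenly thought to help the hydrogen arrive at C4 (in an enamine its push makes the far carbon, here C8, the nucleophilic one), but the forecaster argued that the same push should disfavour bonding at C8. The forecaster judged that the small ring of the product would give the new bond scant driving force. From these considerations it expected an expensive transition state. On geometry, the forecaster expected C2-C7 to be clearly stretched and the hydrogen to sit roughly between oxygen and carbon. It concluded that the transition state would be neither reactant-like nor product-like.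

What the calculation offers is a set of three stationary pictures, and the geometry of the middle one comes first. The saddle point shows lengths of 1.26 Å for C4-H1 and 2.04 Å for C7-C8 and 1.34 Å for O1-H1 and 2.06 Å for C2-C7 at the transition state. A word on definitions is needed for the next quantities: bond orders are Wiberg bond orders in the IAO basis and charges are IAO charges, at B3LYP-D3(BJ)/def2-SVP on the data set's geometries. Among the forming bonds, the bond order of C7-C8 at the transition state, 0.39, is smaller than that of C4-H1, 0.53. Among the breaking bonds, the bond order of C2-C7 at the transition state, 0.52, is larger than that of O1-H1, 0.33. The two bonds that change in order only are described by a C2-O1 bond order of 1.37 at the transition state and a C4-C8 bond order of 1.29. Expressed as shares of each bond's change: C4-H1 stands at 56% of its change in bond order, and C7-C8 stands at 40% of its change in bond order. For the breaking pair, O1-H1 stands at 61% of its change in bond order, and C2-C7 stands at 47% of its change in bond order. As an average, the four forming and breaking bonds have made 51% of their change in bond order on average, and the calculation also gives a synchronicity of 0.90 at the transition state. The charges at the two atoms between which the hydrogen sits, and on the hydrogen itself, are -0.51 e on O1 at the transition state, 0.24 e on H1 and -0.18 e on C4.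

The energies require a convention: what follows is electronic energy at B3LYP-D3/TZVP in the gas phase wherever nothing else is named, with each barrier counted from the reactant as the data set optimised it on its own. The RGD1 data set reports no path followed from this saddle point at a DFT level; it assigned the saddle point to this reaction with a trained classifier; the energies, at B3LYP-D3/TZVP, are the set's own, and the bond orders and charges are ours, at B3LYP-D3(BJ)/def2-SVP on the set's geometries. The limits of what is shown about the assignment of this saddle point are those just given. For the forward direction the calculation gives a barrier in electronic energy at B3LYP-D3/TZVP in the gas phase (above the reactant as the data set optimised it on its own) that comes to 83.1 kcal/mol. Between the two sides it gives a 27.3 kcal/mol reaction energy in electronic energy at B3LYP-D3/TZVP in the gas phase (between the molecules of the two sides, each as the data set optimised it on its own). For the back reaction it gives a 55.9 kcal/mol reverse barrier in electronic energy at B3LYP-D3/TZVP in the gas phase (above the separate products, each as the data set optimised it on its own).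

The verdicts can now be taken item by item. On the barrier: the blind forecast of 62.0 kcal/mol for the barrier in electronic energy at B3LYP-D3/TZVP in the gas phase (above the reactant as the data set optimised it on its own) came out 21.1 kcal/mol too low. On the hydrogen's new bond: the blind forecast of 1.35 Å for C4-H1 at the transition state came out 0.09 Å too long, which counts as a hit. On the breaking carbon-carbon bond: the forecast of 2.15 Å for C2-C7 came out 0.09 Å too long, which counts as a hit. On the character of the transition state: the blind forecast that the transition state would be central holds: the saddle point is central.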